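Two new bonds have to be made in `O=c1o[cH:2][cH:6][cH:10][cH:4]1.C[N:1](C)/[CH:9]=[CH:8]/C=O>>C[N:1](C)[C@H:9]1[C@H:2]2OC(=O)[C@H:4]([CH:10]=[CH:6]2)[C@@H:8]1C=O`: C4-C8 forms, and so does C2-C9. No bond is drawn as breaking. C4-C10, C6-C2 and C8-C9 drop to single bonds, and C10-C6 rises to a double bond. C2 is bonded to the ring oxygen of `O=c1[cH:4][cH:10][cH:6][cH:2]o1`, and C4 to its carbonyl carbon. In `C[N:1](C)/[CH:9]=[CH:8]/C=O`, C9 bears the dimethylamino group through N1, and C8 bears the formyl group.

As drawn, from left to right, this step is a Diels-Alder reaction of a 2-pyrone with an alkene.

How high is the barrier of this one saddle point? Is that height a single number, or does it move with the kind of energy and with the level of theory? A height needs a convention first: barriers are counted from the separated molecules; unless something else is named they are given in electronic energy, in the gas phase, at ωB97M-V/def2-TZVP//B3LYP-D3(BJ)/def2-SVP. On that footing, the calculation gives a barrier of 25.8 kcal/mol in electronic energy above the separated molecules at ωB97M-V/def2-TZVP//B3LYP-D3(BJ)/def2-SVP in the gas phase.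

What happens when the bare electronic energy gives way to other kinds? Zero-point energy comes first: the calculation has a barrier of 27.1 kcal/mol in electronic energy with zero-point energy above the separated molecules at ωB97M-V/def2-TZVP//B3LYP-D3(BJ)/def2-SVP in the gas phase. Enthalpy is next, with a barrier of 26.2 kcal/mol in enthalpy above the separated molecules at ωB97M-V/def2-TZVP//B3LYP-D3(BJ)/def2-SVP in the gas phase. Free energy comes with a barrier of 41.5 kcal/mol in free energy (harmonic, 1 atm) above the separated molecules at ωB97M-V/def2-TZVP//B3LYP-D3(BJ)/def2-SVP in the gas phase.

What do the soft vibrations do to that figure? The treatment of low modes after Grimme gives each vibration an entropy between that of a harmonic oscillator and that of a free rotor, closer to the rotor the softer the vibration, and it leaves zero-point energy and enthalpy harmonic. Treated this way, the saddle point has a barrier of 41.6 kcal/mol in free energy (low modes after Grimme, 1 atm) above the separated molecules at ωB97M-V/def2-TZVP//B3LYP-D3(BJ)/def2-SVP in the gas phase.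

And the standard state? Changing it, the harmonic treatment has a barrier of 39.6 kcal/mol in free energy (harmonic, 1 M) above the separated molecules at ωB97M-V/def2-TZVP//B3LYP-D3(BJ)/def2-SVP in the gas phase, and the treatment after Grimme has a barrier of 39.7 kcal/mol in free energy (low modes after Grimme, 1 M) above the separated molecules at ωB97M-V/def2-TZVP//B3LYP-D3(BJ)/def2-SVP in the gas phase.

Does the level move the number while the structures stay fixed? Keeping the structures of the saddle point and of the minima on both sides as B3LYP-D3(BJ)/def2-SVP gave them, the barrier in electronic energy above the separated molecules in the gas phase is 22.8 kcal/mol at B3LYP-D3(BJ)/def2-SVP, 35.0 kcal/mol at B3LYP/6-31G(d), 23.1 kcal/mol at M06-2X/6-311+G(d,p), 29.5 kcal/mol at ωB97X-D/def2-TZVP and 25.8 kcal/mol at ωB97M-V/def2-TZVP. Each shift is read against the level that made the geometries. First, in electronic energy in the gas phase, the change from B3LYP-D3(BJ)/def2-SVP to B3LYP/6-31G(d)//B3LYP-D3(BJ)/def2-SVP raises the barrier, counted from the separated molecules, by 12.2 kcal/mol. Then, in electronic energy in the gas phase, the change from B3LYP-D3(BJ)/def2-SVP to M06-2X/6-311+G(d,p)//B3LYP-D3(BJ)/def2-SVP moves the barrier, counted from the separated molecules, by 0.3 kcal/mol, which counts as about the same. Finally, in electronic energy in the gas phase, the change from B3LYP-D3(BJ)/def2-SVP to ωB97X-D/def2-TZVP//B3LYP-D3(BJ)/def2-SVP raises the barrier, counted from the separated molecules, by 6.7 kcal/mol.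

Where does the step lead? The path shows a reaction energy in electronic energy between the minima at the two ends of the path at B3LYP-D3(BJ)/def2-SVP in the gas phase that comes to 4.9 kcal/mol. The same path carries a reaction energy in electronic energy between the minima at the two ends of the path at ωB97M-V/def2-TZVP//B3LYP-D3(BJ)/def2-SVP in the gas phase that comes to -5.7 kcal/mol.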